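Look at the reactant `C[C:8](O)([C:6](=O)O)/[C:5](O)=[CH:3]\O` with me and read off what sits where. C8 is a saturated carbon carrying a methyl group, a hydroxyl group and the carboxyl carbon C6. Its remaining neighbour is C5, which bears a hydroxyl group and is doubly bonded to C3. C3 bears a hydroxyl group and a hydrogen. Now the product, `C/[C:8](O)=[C:5](/O)[CH:3](O)[C:6](=O)O`. The carboxyl group stands on C3, and the double bond is drawn between C8 and C5.

Which bonds must change? C3-C6 forms. C6-C8 breaks. C5-C8 rises to a double bond, and C3-C5 drops to a single bond. The carboxyl carbon moves from one end of a three-carbon unit to the other, and the reacting atoms C3, C5, C8 and C6 form a ring of four atoms at the transition state.

What would you say with only these drawings in hand? A forecaster who saw no number reasoned that the migrating carbon has to swing across the three-carbon unit and that the old bond should loosen as the opening move. It reasoned that the hydroxyl groups on C8 and C5 could push electron density toward the unit as the carboxyl carbon leaves. The new bond was therefore expected to trail the breaking one. The forecaster pictured a stretched opening phase with the carboxyl carbon essentially detached, so it expected a profile in two stages through one saddle point. The forecaster judged that charge separation and the loss of a complete single bond should make the climb costly, and it thought that the hydroxyl groups would ease it. The saddle point was expected around the middle of the path.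

Now walk the path with me. Two conventions come before any number. On energies: barriers are counted from the minimum at the reactant end of the path; unless something else is named they are given in electronic energy, in the gas phase, at B3LYP-D3(BJ)/def2-SVP. On bonds and atoms: the bond orders are of Wiberg's kind, in the IAO basis and the charges are IAO charges.

Where does the carboxyl carbon stand at the reactant end of the stretch? Keep your eye on its distance to each terminus: at 1% of the stretch of the path in which the bonds change the electronic energy at B3LYP-D3(BJ)/def2-SVP in the gas phase is 23.7 kcal/mol above the minimum at the reactant end of the path, with C3-C6 at 2.37 Å (bond order 0.10), C6-C8 at 1.52 Å (0.91).

Next, look for the top. How high is it? The path's summit corresponds to a barrier in electronic energy above the minimum at the reactant end of the path at B3LYP-D3(BJ)/def2-SVP in the gas phase that comes to 59.4 kcal/mol. Single-point energies on the same geometries yield a barrier in electronic energy above the minimum at the reactant end of the path at ωB97M-V/def2-TZVP//B3LYP-D3(BJ)/def2-SVP in the gas phase that comes to 57.7 kcal/mol. Set against that height, the blind forecast of 32.0 kcal/mol for the barrier in electronic energy above the minimum at the reactant end of the path at B3LYP-D3(BJ)/def2-SVP in the gas phase lies 27.4 kcal/mol under the calculated value.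

Where along the stretch does the summit sit? The transition state lies at 53% of the stretch of the path in which the bonds change. The blind forecast that the transition state would be central holds: judged by how far the bond changes have come, the transition state is central.

Now follow the two bonds to the carboxyl carbon one at a time. For the new bond, C3-C6 reaches half of its change at 40% of the stretch of the path in which the bonds change. For the old bond, C6-C8 reaches half of its change at 62% of that stretch. As for the sequence, the blind forecast that C6-C8 would change before C3-C6 along the path does not hold: along the path C3-C6 changes before C6-C8.

And the outline of the profile? The forecast that the path would run in two stages does not hold: the path has a single stage.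

Finally, go to the product end and check again the two distances from the carboxyl carbon: at 98% of the stretch of the path in which the bonds change the electronic energy at B3LYP-D3(BJ)/def2-SVP in the gas phase is 33.2 kcal/mol above the minimum at the reactant end of the path, with C3-C6 at 1.53 Å (bond order 0.92), C6-C8 at 2.31 Å (0.11).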